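I begin with what the forecaster could see: the structures, the bonds that change, the level and the medium. It could see no number of the calculation. I look at the same drawing: `C(c1cnn2c1nnc(c2CCC)/[C:4]([O:8][CH2:6][CH:9]=[CH2:3])=[CH:5]\CC)(=O)N>>[C:4]([C@H:5](CC)[CH2:3][CH:9]=[CH2:6])(=[O:8])c1c(n2c(nn1)c(cn2)C(N)=O)CCC`. The drawing shows a Claisen rearrangement of an allyl enol ether.

I read the reactant. O8 joins C4 to C6. C6 belongs to the allyl group, with C9 and C3 beyond it. C4 is double-bonded to C5, and C5 carries an ethyl group. C4 also carries the fused ring system, which bears a propyl group and an amide group. Now the changes. C3-C5 forms. C6-O8 breaks. O8-C4 turns into a double bond, and C4-C5 turns into a single bond. C9-C6 becomes double, and C3-C9 becomes a single bond.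

I retell the forecast before I touch a number. The forecaster reasoned that the breaking of C6-O8 should run ahead of the forming of C3-C5. It pictured a transition state with a partly dissociated character. The forecaster expected the electron-poor ring on C4 to stabilise the developing oxaallyl unit by conjugation. The forecaster thought the ethyl group on C5 would help a little. It assumed that the propyl group might twist the ring and limit that benefit. The forecaster started from the unsubstituted parent system and expected these groups to lower its barrier. It expected C6-O8 to be strongly stretched at the saddle point. It also expected C3-C5 to be long there.

Now the calculation. Gas-phase electronic energy is meant, counted from the reactant-side minimum. The origin of both energies and geometries is OrbMol v2 (a neural network potential).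

How high is the step? It has a barrier of 27.4 kcal/mol. The blind forecast of 25.0 kcal/mol for the barrier proved 2.4 kcal/mol too low. The step also has a reaction energy of -21.5 kcal/mol from start to end of the path. The path started from a single initial conformer.

Now the bonds at the transition state. The bond orders are Wiberg values, by GFN2-xTB. The bond that forms and the bond that breaks show C3-C5 with a bond order of 0.34 at the saddle point and C6-O8 with a bond order of 0.42. On the allyl side I write down C9-C6 with a bond order of 1.40 and C3-C9 with a bond order of 1.52. Around C4 the picture has C4-C5 with a bond order of 1.43 and O8-C4 with a bond order of 1.37.

Next I want lengths. For the bond that breaks, I note C6-O8 measuring 1.44 Å at the reactant end, beside C6-O8 measuring 1.93 Å at the saddle point. The guess of 2.00 Å for C6-O8 was 0.07 Å too long. Turning to the new carbon-carbon bond, I note C3-C5 measuring 1.54 Å at the product end, beside C3-C5 measuring 2.21 Å in the transition state. The forecast of 2.32 Å for C3-C5 proved 0.11 Å too long. The potential was built to copy ωB97M-V with def2-TZVPD. A fit to DFT on steps of this kind lowered the energy of the saddle point by three tenths of a kcal/mol.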